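`O/[C-:9]=[NH+:7]/C1CC1.C[CH3:4]`

What would you think on seeing these two reactants side by side? The forecaster thought of C9 as a carbene carbon that would insert into a bond between carbon and hydrogen of the alkane. Here is the step as drawn: `O/[C-:9]=[NH+:7]/C1CC1.C[CH3:4]>>C[CH2:4][CH:9](O)[NH:7]C1CC1`. Read the labels with me. C9 sits between a hydroxy group and N7, and N7 carries a cyclopropyl ring. The partner is `C[CH3:4]`, whose C4 holds H4. In the product `C[CH2:4][CH:9](O)[NH:7]C1CC1` a new bond C9-H4 forms, a new bond C9-C4 forms, and C4-H4 breaks. The three reacting atoms C9, C4 and H4 make a ring of three at the saddle point.

How did the reasoning go from there? The forecaster reasoned that oxygen and nitrogen both feed lone-pair density into the empty orbital on C9. It reasoned that this orbital would therefore accept little from the alkane bond. The forecaster judged the bond between C4 and H4 to be strong and unpolarised, with nothing nearby that could weaken it. From this it expected a high barrier. What about the geometry? The forecaster argued that H4 would need to shift strongly toward C9 before real bonding to C4 could develop. It therefore expected a late transition state, with C4-H4 considerably stretched, and it expected C9-H4 to be close to made.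

Now the calculation. Take the geometry to begin with: the saddle point shows lengths of 1.12 Å for C9-H4 and 2.44 Å for C9-C4 and 1.77 Å for C4-H4 at the transition state. To say how much bonding sits in those distances you need a convention: bond orders are Wiberg bond orders in the IAO basis and charges are IAO charges, at B3LYP-D3(BJ)/def2-SVP on the data set's geometries. With that in hand, the calculation gives a bond order of 0.78 for C9-H4 at the transition state, a bond order of 0.49 for C9-C4 and a bond order of 0.15 for C4-H4. How do the two new bonds at C9 compare? At the transition state, C9-H4 is further along than C9-C4. On how much each has changed: C9-H4 has made 84% of its change in bond order at the transition state, and C9-C4 has made 51% of its change in bond order. For the breaking bond, C4-H4 has made 85% of its change in bond order. As an overall figure, on average the three forming and breaking bonds stand at 73% of their change in bond order. The link from C9 to N7 is also worth a glance, and the calculation gives a bond order of 1.29 for C9-N7. Where does the charge sit? The calculation gives a charge of -0.47 e on C4 and a charge of 0.18 e on H4.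

Next you need energies, and for those a convention as well: barriers are counted from the separate reactants, each as the data set optimised it on its own; unless something else is named they are given in electronic energy, in the gas phase, at B3LYP-D3/TZVP. Bond orders and charges are ours, at B3LYP-D3(BJ)/def2-SVP on the geometries of the RGD1 data set; the energies are that set's own, at B3LYP-D3/TZVP; the set assigned the saddle point to this reaction with a trained classifier, and it reports no path followed from it at a DFT level. How high is the climb? The calculation gives a barrier in electronic energy at B3LYP-D3/TZVP in the gas phase (above the separate reactants, each as the data set optimised it on its own) that comes to 33.6 kcal/mol. For the balance between the two sides it gives a reaction energy in electronic energy at B3LYP-D3/TZVP in the gas phase (between the molecules of the two sides, each as the data set optimised it on its own) that comes to -38.5 kcal/mol. For the way back it gives a reverse barrier in electronic energy at B3LYP-D3/TZVP in the gas phase (above the product as the data set optimised it on its own) that comes to 72.1 kcal/mol.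

Now go through the forecast item by item. On the barrier: the blind forecast of 34.0 kcal/mol for the barrier in electronic energy at B3LYP-D3/TZVP in the gas phase (above the separate reactants, each as the data set optimised it on its own) lies 0.4 kcal/mol over the calculated value and counts as a hit. On the position of the saddle point: the blind forecast that the transition state would be late holds: the transition state is late. On the new bond from C9 to H4: the blind forecast of 1.30 Å for C9-H4 at the transition state is 0.18 Å longer than the calculated value. On the bond that breaks: the forecast of 1.35 Å for C4-H4 is 0.42 Å shorter than the calculated value. A second calculation, at the more reliable ωB97M-V/def2-TZVP//B3LYP-D3(BJ)/def2-SVP and with each molecule at its lowest located minimum, gives this step a forward barrier of 46.7 kcal/mol.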